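In the reactant `C/[N:8]=[N:2]/C[C:5](N)=[O:6]` a methyl group sits on N8, which is doubly bonded to N2. N2 carries a methylene group, and that methylene carbon is joined to C5, the carbon of a primary amide: C5 bears an amino group and is doubly bonded to O6. The product `C[N:8]1[O:6][C:5]2(N)C[N:2]12` is a bicycle. One of its rings has four members, N8, O6, C5 and N2; the other has three members, C5, the methylene carbon and N2. The two rings share the C5-N2 edge. Reading one structure against the other, C5-N2 forms and N8-O6 forms, while C5-O6 drops to a single bond and N2-N8 drops to a single bond.

From the structures alone, the forecaster reasoned that the lone pair on N2 would reach for the carbonyl carbon C5 as the most natural opening motion. It reasoned that electron density would then be pushed onto O6, and that O6 would turn toward N8 to close the four-membered ring. C5-N2 was therefore expected to change before N8-O6. The forecaster thought that O6 and N8 would be kept adjacent throughout, so no intermediate was expected and the path should run in one stage. The forecaster judged the product to be much less stable than the reactant, so the transition state should come late. The barrier was expected to be very high for the same reason.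

Two conventions are needed for following the path. For the energies, what follows is electronic energy at B3LYP-D3(BJ)/def2-SVP in the gas phase wherever nothing else is named, with each barrier counted from the minimum at the reactant end of the path. For the bonds, by bond order is meant the Wiberg bond order in the IAO basis.

The place to look near the reactant end is the pair of contacts across the ring of four reacting atoms: at 5% of the stretch of the path in which the bonds change the electronic energy at B3LYP-D3(BJ)/def2-SVP in the gas phase is 31.1 kcal/mol above the minimum at the reactant end of the path, with C5-N2 at 2.19 Å (bond order 0.02), N8-O6 at 2.14 Å (0.10). What to look at next is the top of the profile. As to its position, the transition state lies at 73% of the stretch of the path in which the bonds change. The same two contacts are read there again: at 73% of the stretch of the path in which the bonds change the electronic energy at B3LYP-D3(BJ)/def2-SVP in the gas phase is 81.7 kcal/mol above the minimum at the reactant end of the path, with C5-N2 at 1.84 Å (bond order 0.51), N8-O6 at 1.52 Å (0.84). Comparing the two bonds at the saddle point, N8-O6 is further along than C5-N2 at the transition state.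

How far along does each new bond stand midway in its own change? For the carbon-nitrogen contact, C5-N2 reaches half of its change at 65% of the stretch of the path in which the bonds change. For the nitrogen-oxygen contact, N8-O6 reaches half of its change at 48% of that stretch. Concerning the sequence, the blind forecast that C5-N2 would change before N8-O6 along the path has the numbers leaning against it: they put N8-O6 ahead, though not by enough on every measure for a firm call.

The forecast that the path would run in one stage holds: the path runs in one stage. On the position of the saddle point, the forecast that the transition state would be late holds: judged by how far the bond changes have come, the transition state is late.

The remaining question is the height of the climb. The path's own summit corresponds to a barrier in electronic energy above the minimum at the reactant end of the path at B3LYP-D3(BJ)/def2-SVP in the gas phase that comes to 81.7 kcal/mol. A single-point energy on the same geometries yields a barrier in electronic energy above the minimum at the reactant end of the path at ωB97M-V/def2-TZVP//B3LYP-D3(BJ)/def2-SVP in the gas phase that comes to 79.7 kcal/mol. As regards the height, the blind forecast of 58.0 kcal/mol for the barrier in electronic energy above the minimum at the reactant end of the path at B3LYP-D3(BJ)/def2-SVP in the gas phase came out 23.7 kcal/mol too low.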